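We start at the reactant end of the path, where every bond stands as drawn on the left of the board. The reaction is `[C:4](=[NH:2])=[CH2:6].[H]/N=[C:8](/C(N)=N\[H])[NH2:1]>>[H]/N=[C:8](/C(N)=N\[H])[CH2:6]/[C:4](=[N:2]/[H])[NH2:1]`.

Take the left side. In the partner with three heavy atoms, C4 is the central carbon. It carries a double bond to the methylene carbon C6 and a double bond to N2, and N2 bears one hydrogen. In the other partner, C8 carries the amino nitrogen N1, a doubly bonded nitrogen with its hydrogen, and a second carbon that bears an amino group and a doubly bonded nitrogen of its own.

Now the right side. C6 is joined to C8, and N1 sits on C4, so the methylene carbon C6 bridges C8 and C4. Reading across the arrow, C6-C8 forms, C4-N1 forms and C8-N1 breaks: two bonds form and one breaks. C6-C4 drops to a single bond. C4-N2 is drawn double on both sides, and we leave it aside.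

That puts three questions on the board. Where along the path does the transition state lie? How high is it? And do the three bonds change together or one after the other?

Two conventions go up next. Unless something else is named, an energy here is an electronic energy at B3LYP-D3(BJ)/def2-SVP in the gas phase, and a barrier is counted from the complex of the two partners. As for the bonds, by bond order is meant the Wiberg bond order in the IAO basis.

We walk along the path now and keep our eyes on three pairs of atoms: C6 and C8, which end up bonded; C4 and N1, which end up bonded too; and C8 and N1, which start out bonded. 25% into the stretch of the path in which the bonds change, the electronic energy at B3LYP-D3(BJ)/def2-SVP in the gas phase stands at 39.6 kcal/mol above the complex of the two partners; C6-C8 is 2.66 Å long (bond order 0.04), C4-N1 is 1.72 Å long (0.58), C8-N1 is 1.45 Å long (0.96).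

Next we go on to the top of the climb. Where on the path does that point lie? The transition state lies at 57% of the stretch of the path in which the bonds change, and judged by how far the bond changes have come, the transition state is central. The height of that point is our second question. The calculation gives a barrier of 51.0 kcal/mol in electronic energy above the complex of the two partners at B3LYP-D3(BJ)/def2-SVP in the gas phase. Beside it on the board goes a barrier of 52.8 kcal/mol in electronic energy above the complex of the two partners at ωB97M-V/def2-TZVP//B3LYP-D3(BJ)/def2-SVP in the gas phase.

How many stages does the walk take? The path has a single stage. Which of the bonds moves when? Along the path C4-N1 changes before C6-C8, and along the path C8-N1 lags behind C4-N1. What about the other two, the carbon-carbon bond that forms and the carbon-nitrogen bond that breaks? Along the path C6-C8 and C8-N1 change together. We can mark each bond on the path: C4-N1 is half changed at 26% of the stretch of the path in which the bonds change, C6-C8 is half changed at 61% of that stretch, and C8-N1 is half changed at 63% of that stretch.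

Now we turn to the other side of the saddle point and read the same three pairs of atoms once more. 99% into the stretch of the path in which the bonds change, the electronic energy at B3LYP-D3(BJ)/def2-SVP in the gas phase stands at 0.3 kcal/mol below the complex of the two partners; C6-C8 is 1.58 Å long (bond order 0.96), C4-N1 is 1.40 Å long (1.10), C8-N1 is 2.23 Å long (0.07). The point at 99% of that stretch is not the path's end: its energy stands 27.5 kcal/mol above the minimum at the product end of the path. The calculation gives a -27.8 kcal/mol reaction energy in electronic energy between the minima at the two ends of the path at B3LYP-D3(BJ)/def2-SVP in the gas phase.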